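The two reactions are, for the pentafluorophenyl member, `O=[C:5]1[CH2:3][C:9](c2c(F)c(F)c(F)c(F)c2F)=[CH:7][CH2:4][O:1]1>>O=[C:5]=[O:1].Fc1c(F)c(F)c([C:9](=[CH2:3])[CH:7]=[CH2:4])c(F)c1F` and, for the hydrogen member, `O=[C:5]1[CH2:3][CH:9]=[CH:7][CH2:4][O:1]1>>O=[C:5]=[O:1].[CH2:3]=[CH:9][CH:7]=[CH2:4]`. Read from left to right, both reactions drawn here are of one class: each is a retro-hetero-Diels-Alder loss of carbon dioxide from a 3,6-dihydro-2-pyranone to a diene.

The single change between the two structures is the group on C9: the pentafluorophenyl member carries there a benzene ring with five fluorine atoms, bound through its remaining ring carbon, and the hydrogen member carries a hydrogen atom. The rest of the two reactants is identical. Each reactant holds a six-membered ring made of five carbon atoms and one oxygen atom. Going round it, C5 is the carbonyl carbon, bound to its exocyclic oxygen, to the ring oxygen O1 and to the methylene carbon C3; C3 is bound to C9; C9 carries a double bond to C7; C7 is bound to the methylene carbon C4; and C4 is bound to O1, which completes the ring. In both reactions the same two bonds break, C3-C5 and C4-O1, and no bond forms between atoms that were apart. Around the ring, C3-C9 rises to a double bond, C7-C4 rises to a double bond, O1-C5 rises to a double bond and C9-C7 drops to a single bond. C9 is an end of neither breaking bond: it stands next to C3, and it is an end of C3-C9 and of C9-C7. The products are carbon dioxide, made of C5 with its two oxygen atoms, and a diene with the chain C3, C9, C7, C4: butadiene in the hydrogen member, and the same chain with the pentafluorophenyl group still on C9 in the pentafluorophenyl member.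

The geometries come from B3LYP-D3(BJ)/def2-SVP for both levels; every barrier below is an electronic energy in the gas phase; two barriers that lie 1.0 kcal/mol or less apart count as too close to call; the two barriers have the same kind of zero: the reactant at its lowest located minimum. At B3LYP-D3(BJ)/def2-SVP one finds a barrier of 40.6 kcal/mol for the pentafluorophenyl member and of 40.3 kcal/mol for the hydrogen member: the two lie 0.3 kcal/mol apart, too close to call. The pentafluorophenyl member comes to a barrier of 46.7 kcal/mol at ωB97M-V/def2-TZVP, the hydrogen member to one of 45.4 kcal/mol: the hydrogen member has the lower barrier, by 1.3 kcal/mol. From B3LYP-D3(BJ)/def2-SVP to ωB97M-V/def2-TZVP the pentafluorophenyl member's barrier moves by +6.1 kcal/mol and the hydrogen member's by +5.1 kcal/mol; the gap between the two, counted as the hydrogen member's barrier less the pentafluorophenyl member's, changes from -0.3 kcal/mol to -1.3 kcal/mol, by 1.0 kcal/mol. With 387 pairs of 306 reactions of this class counted, by size, the median move is 5.7 kcal/mol for a barrier and 0.6 kcal/mol for a gap, and eight gaps of ten move by 1.3 kcal/mol or less; where the gap is called at B3LYP-D3(BJ)/def2-SVP, in 267 pairs, the order holds at ωB97M-V/def2-TZVP in 226, turns in none and is too close to call in 41; this pair is among those counted. With a further pair of the class in view, carry the gap over from B3LYP-D3(BJ)/def2-SVP to ωB97M-V/def2-TZVP unchanged and allow 1.3 kcal/mol, which covers eight cases of ten; a barrier by itself moves by 5.7 kcal/mol in the median, at least twice as far as a gap (0.6 kcal/mol); none of these numbers says how accurate either level is. The gap of this pair moves by 1.0 kcal/mol, which lies within the 1.3 kcal/mol that covers eight cases of ten; too close to call at B3LYP-D3(BJ)/def2-SVP, the pair's order is called at ωB97M-V/def2-TZVP: the hydrogen member has the lower barrier.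

How often such an estimate holds was counted on some computed cases of the class; for further cases it may hold less often.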